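Two fluorines and one carbonyl oxygen sit on the carbon skeleton of this step: `O=[C:8]1[CH:4]=[C:7](F)[C@@H:6]1F>>O=[C:8]=[CH:4]/[C:7](F)=[CH:6]\F`. C8 is the carbonyl carbon. On one side it is bonded to C4, which carries one hydrogen. On the other side it is bonded to C6, which carries one hydrogen and one fluorine. C7 carries the second fluorine and no hydrogen, and it is bonded to both C4 and C6.

How are these carbons linked? They make a four-membered ring, in the order C8, C4, C7, C6 and back to C8. The ring holds one carbon-carbon double bond, C4-C7, and the oxygen is attached to the ring at C8.

Which bond has to go? Reading across the arrow, the product has no ring: its four carbons form an open chain in the order C6, C7, C4, C8. C8-C6 breaks. No other bond is lost and none forms, so one molecule goes in and one molecule comes out, with the same atoms and with no formal charge on either side.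

What becomes of the other ring bonds? C8-C4 rises to a double bond. C8 then has two double bonds, one to oxygen and one to C4, which is the grouping of a ketene. C7-C6 rises to a double bond, and C4-C7 drops to a single bond. Every one of the four ring bonds therefore changes: one breaks, two become double bonds and one becomes a single bond.

What stays in place? Each fluorine stays on its carbon, the hydrogens stay on C4 and C6, and the oxygen stays on C8. In the product, the two fluorines stand at the two ends of the C7-C6 double bond.

How high is the saddle point that separates these two structures?

No structure was relaxed in a solvent: each number there rests on single points at the gas-phase geometries and is set against the gas phase; energies are electronic, at B3LYP-D3(BJ)/def2-SVP, the barrier counted from the minimum at the reactant end of the path; 0.5 kcal/mol or less counts as about the same. The calculation gives this ring opening a barrier of 29.6 kcal/mol in the gas phase.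

Acetonitrile raises the barrier by 1.9 kcal/mol in the conductor-like model and raises it by 2.7 kcal/mol in SMD. Toluene raises the barrier by 1.1 kcal/mol in the conductor-like model and raises it by 1.8 kcal/mol in SMD. Acetonitrile leaves the barrier 0.8 kcal/mol above where toluene leaves it, both in the conductor-like model.

By charge is meant the IAO charge. The labelled atoms are the ring carbons C8, C4, C7 and C6 of the reactant as drawn: at them C8-C6 breaks, C8-C4 and C7-C6 each rise to a double bond, and C4-C7 drops to a single bond. Signs aside, the labelled atoms bear about as much charge at the transition state as at the reactant end of the path. In every 100 steps computed alike whose labelled atoms bear about as much charge, signs aside, at the transition state, acetonitrile in the conductor-like model lowers the barrier in 48, raises it in 17 and leaves it about the same in 35: this step belongs to the 17 with the higher barrier; in SMD acetonitrile raises this step's barrier.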